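Everything needed to start with is in the drawing of the step: `C/[N:1]=[C:2](\C)[O:8][c:5]1cccc(-c2ncco2)c1>>C[N:1]([C:2](C)=[O:8])[c:5]1cccc(-c2ncco2)c1`. On the left, N1 carries a methyl group and is double-bonded to C2. C2 carries a second methyl group and O8, and O8 is bonded to C5, a carbon of a benzene ring. The starting material is therefore an aryl imidate: nitrogen, carbon and oxygen in a row, with the aryl group on the oxygen end. Both ring neighbours of C5 carry hydrogen and no substituent. The one substituent on the benzene ring is an oxazole ring, joined through the carbon that lies between its nitrogen and its oxygen. It stands meta to C5, with one ring carbon in between. The benzene ring has six members and the oxazole ring has five, among them one oxygen and one nitrogen. On the right, N1 carries three groups: its methyl group, the aryl ring through C5, and C2. C2 still carries its methyl group and is now double-bonded to O8, which makes the product a tertiary amide.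

The step drawn here, read from left to right, is a Chapman rearrangement.

Four bonds change, all among the atoms N1, C2, O8 and C5. C5-N1 forms. C5-O8 breaks. O8-C2 rises to a double bond, and C2-N1 drops to a single bond. The aryl group therefore changes its partner from oxygen to nitrogen, and O8 ends up bonded to C2 alone, as the carbonyl oxygen of the amide. The methyl group on N1 and the methyl group on C2 stay on the atoms that carried them on the left. The oxazole ring and the benzene ring keep their atoms and their connections from one side to the other. The drawing holds one molecule on each side, with the same atoms on the left and on the right, and the step rearranges that one molecule.

Counted from the minimum at the reactant end of the path, the energies are electronic, at B3LYP-D3(BJ)/def2-SVP in the gas phase; how far a bond has come is measured by the share made of its change in Wiberg bond order from end to end of the path. 40.4 kcal/mol up to the saddle point, -18.9 kcal/mol from end to end of the path. The saddle point has C5-N1 at 1.82 Å (bond order 0.52) and C5-O8 at 1.70 Å (bond order 0.58). At the saddle point the two forming and breaking bonds have come 45% of their way on the mean; its class, 111 steps computed alike, has a median of 46%, with eight of ten from 45% to 47%: this step lies at the lower edge of that span, within a point of its end. Of these steps the half with a reaction energy of -18.7 kcal/mol or under has its saddle points at a median of 46%, the other half at 46%: within a point of each other: in this class the two halves do not part; this step is of the more downhill half. Beside two other classes computed alike, from the most downhill on, each with its median reaction energy and the median of how far the bonds have come at its saddle points: 229 steps of the kind a diimide reduction of an alkene: -71.4 kcal/mol, 21%; this step's own class, 111 steps: -18.7 kcal/mol, 46%; 44 steps of the kind a loss of carbon dioxide from a 1,3,4-oxadiazol-2(3H)-one to a nitrile imine: +37.1 kcal/mol, 70%. Eight of ten or more of the steps of this step's class keep within one point of its median; allow for as much on a next step of the class.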